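`C[n:1]1[n:7][c:2](-c2c(F)c(F)c(F)c(F)c2F)[o:9][c:5]1=O`

The two rings differ in one group: the substituent on C2 is pentafluorophenyl in `C[n:1]1[n:7][c:2](-c2c(F)c(F)c(F)c(F)c2F)[o:9][c:5]1=O` and phenyl in `C[n:1]1[n:7][c:2](-c2ccccc2)[o:9][c:5]1=O`. Nothing else changes. The ring has five atoms, N1, N7, C2, O9 and C5. N1 bears the methyl group, C5 bears the carbonyl oxygen, and N7 is double-bonded to C2.

In the step, C2-O9 breaks and N1-C5 breaks. The ring opens, C5 leaves with O9 as carbon dioxide, and C2, N7 and N1 stay joined in the open chain `C[N-:1][N+:7]#[C:2]c1c(F)c(F)c(F)c(F)c1F` or `C[N-:1][N+:7]#[C:2]c1ccccc1`. The varied group stands on C2, an atom that loses a bond.

This leaves several questions open. How high is the barrier in each member? How long are the two breaking bonds at the transition state, and what charges sit on the reacting atoms? Where does the step end?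

The barrier comes first. In what comes, energies are given in electronic energy at ωB97M-V/def2-TZVP//B3LYP-D3(BJ)/def2-SVP in the gas phase, unless something else is named, and a barrier is counted from the minimum at the reactant end of the path. In the calculation, from the pentafluorophenyl member to the phenyl member the barrier in electronic energy above the minimum at the reactant end of the path at ωB97M-V/def2-TZVP//B3LYP-D3(BJ)/def2-SVP in the gas phase goes up by 1.1 kcal/mol, from 59.5 kcal/mol to 60.6 kcal/mol.

Now the transition state of each member, beginning at the atom that carries the group. How long is C2-O9 there? In the optimised structures, C2-O9 at the transition state of the pentafluorophenyl member, 2.42 Å, is shorter than that bond at the transition state of the phenyl member, 2.48 Å.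

The other bond that breaks is N1-C5, with neither end on C2. How long is this one? For this bond, N1-C5 at the transition state of the phenyl member, 1.66 Å, is shorter than that bond at the transition state of the pentafluorophenyl member, 1.70 Å.

How far has each bond come within its own member? By bond order is meant the Wiberg bond order in the IAO basis, by charge the IAO charge, at B3LYP-D3(BJ)/def2-SVP. At the transition state of the pentafluorophenyl member, N1-C5 is less advanced than C2-O9, and at the transition state of the phenyl member, N1-C5 is less advanced than C2-O9. Along the path as a whole, the transition state is late in both members.

What charge do the reacting atoms carry? The atom with the varied group is the place to begin. The charge on C2 at the transition state of the pentafluorophenyl member, 0.14 e, is more negative than that at the transition state of the phenyl member, 0.22 e. At the other end of that breaking bond, the charge on O9 at the transition state of the phenyl member, -0.53 e, is more negative than that at the transition state of the pentafluorophenyl member, -0.50 e. For the carbon that departs in carbon dioxide, the charge on C5 at the transition state of the pentafluorophenyl member, 0.57 e, and that at the transition state of the phenyl member, 0.57 e, are about the same.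

Where does the step end? At the product end of the path, the reaction energy in electronic energy between the minima at the two ends of the path at ωB97M-V/def2-TZVP//B3LYP-D3(BJ)/def2-SVP in the gas phase for the phenyl member, 49.2 kcal/mol, is higher than that for the pentafluorophenyl member, 43.4 kcal/mol.

Does the barrier go along with the C2-O9 distance at the transition state in this pair?

In this pair the lower barrier in electronic energy above the minimum at the reactant end of the path at ωB97M-V/def2-TZVP//B3LYP-D3(BJ)/def2-SVP in the gas phase goes with the shorter C2-O9 distance at the transition state.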